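On seeing `COC(=O)C[C@@:3]1(C(F)(F)F)[CH2:7][C:1](=O)[O:2]1>>COC(=O)C[C:3](C(F)(F)F)=[O:2].O=[C:1]=[CH2:7]`, the forecaster reasoned that the four-membered lactone ring would come apart across two opposite ring bonds. The step drawn here, read from left to right, is a [2+2] cycloreversion of a beta-lactone to a ketene and a carbonyl compound.

The drawing fixes what has to change. The ring of the reactant has four members. They are the quaternary carbon C3, the methylene carbon C7, the carbonyl carbon C1 and the ring oxygen O2. C3 carries a trifluoromethyl group and a methylene bearing the ester group. Two ring bonds break, C7-C3 and O2-C1. C3-O2 rises to a double bond, and C3 ends up as the ketone carbon of `COC(=O)C[C:3](=[O:2])C(F)(F)F`. C7-C1 rises to a double bond as well, and C1 keeps its carbonyl oxygen in the second product, ketene, `[CH2:7]=[C:1]=O`. C3 and O2 end up in one product, C1 and C7 in the other.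

The forecaster reasoned that the groups on C3 would set the character of the transition state. It reasoned that the trifluoromethyl group should make the emerging ketone a poor carbonyl, and that this should raise the barrier. It argued that the fluorines would pull density from the oxygen lone pairs needed for the new double bond. The forecaster judged that breaking two sigma bonds to make a ketene would be costly in itself, and it inferred a value for the barrier from that cost.

On the lengths, the forecaster reasoned that the same group should stabilize partial negative charge on O2, so O2-C1 should loosen readily. The forecaster expected C7-C3 to be well broken all the same, since the carbon-carbon double bond of the ketene should form only as C7 left C3. Both breaking bonds should be substantially stretched, O2-C1 a little more than C7-C3. The forecaster pictured a central transition state, resembling neither the reactant nor the products.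

The energy comes first. As the convention for this case, barriers are counted from the reactant at its lowest located minimum; unless something else is named they are given in electronic energy, in the gas phase, at ωB97M-V/def2-TZVP//B3LYP-D3(BJ)/def2-SVP. Across the drawn equation the calculation gives a 36.0 kcal/mol reaction energy in electronic energy between the separate, relaxed molecules of the two sides at ωB97M-V/def2-TZVP//B3LYP-D3(BJ)/def2-SVP in the gas phase. For the climb itself, the computed result is a 56.0 kcal/mol barrier in electronic energy above the reactant at its lowest located minimum at ωB97M-V/def2-TZVP//B3LYP-D3(BJ)/def2-SVP in the gas phase. The blind forecast of 52.0 kcal/mol for the barrier in electronic energy above the reactant at its lowest located minimum at ωB97M-V/def2-TZVP//B3LYP-D3(BJ)/def2-SVP in the gas phase came out 4.0 kcal/mol too low.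

The geometry of the ring is next. In the optimised structures the carbon-carbon bond of the ring runs from C7-C3 measuring 1.54 Å at the reactant end of the path to C7-C3 measuring 1.89 Å at the transition state. The forecast of 2.05 Å for C7-C3 came out 0.16 Å too long. The carbon-oxygen bond of the ring runs from O2-C1 measuring 1.38 Å at the reactant end of the path to O2-C1 measuring 2.20 Å at the transition state. The forecast of 1.95 Å for O2-C1 came out 0.25 Å too short.

Bond orders and charges give a second view of the same structures. Here the bond orders are of Wiberg's kind, in the IAO basis and the charges are IAO charges, at B3LYP-D3(BJ)/def2-SVP. For the two ring bonds that break, the computed structure has a bond order of 0.52 for C7-C3 at the transition state alongside a bond order of 0.20 for O2-C1. The other two bonds of the change carry a bond order of 1.30 for C7-C1 and a bond order of 1.37 for C3-O2. Two of the carbon atoms can be followed along the path. The calculation goes from -0.33 e on C7 at the reactant end of the path to -0.41 e on C7 at the transition state. The neighbouring ring carbon goes from 0.19 e on C3 at the reactant end of the path to 0.30 e on C3 at the transition state. Along the path the bonds change in one stage.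

What remains is the position of the transition state on that path. C7-C3 stands at 47% of its change in bond order at the transition state, and O2-C1 stands at 81% of its change in bond order. On average the two breaking bonds stand at 64% of their change in bond order. The blind forecast that the transition state would be central does not hold: this is a late transition state.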